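Look at the step you brought: `[RhH:3]<-1(<-[P](C)(C)C)(<-[C-:4]#[O+])(<-[CH:5](=[CH2:1]1)[C@@H](OC/C=C/c1ccc(O)cc1)c1ccc(cc1)O)<-[C-]#[O+]>>[Rh:3](<-[C-]#[O+])([C@@H:5]([CH3:1])[C@H](c1ccc(O)cc1)OC/C=C/c1ccc(cc1)O)(<-[C-:4]#[O+])<-[P](C)(C)C` How high is its barrier? Start at the hydroxyl on the far benzene ring and walk along the chain, past its carbon-carbon double bond and a methylene, to the ether oxygen. That oxygen sits on a carbon that also carries another hydroxyl-bearing benzene ring, and this carbon is bonded to C5. C5 and the terminal C1 form the alkene held by Rh3, and H3 sits on the same metal. An arrow marks a ligand atom that lends electrons to the metal, and arrows from neighbouring carbons stand for one side-on hold. In the starting complex Rh3 carries trimethylphosphine and two carbon monoxide ligands. C4 is the carbon of one of those ligands. The step is a hydride shift from rhodium to the end carbon of a bound alkene. As drawn, C1-H3 forms, and Rh3-H3 and Rh3-C1 break. The structures and energies rest on OrbMol v2, a neural network potential. At the start the alkene lies across the line from Rh3 to H3, so its turn is part of the climb.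

A blind forecaster, given the drawing, the kind of step and a note on the starting form but no number, took the start as an electron-saturated rhodium hydride with the alkene in the equatorial plane, where the metal feeds it best. It reasoned that the alkene had to turn into line with Rh3-H3, giving up electron flow it already contested with the carbonyls, and it counted that loss as a good share of the barrier. It judged the hydrogen's own move to C1 cheap, because the hydrogen orbital has no direction. It added a little for the group on C5, whose aryl ring and ether arm crowded the phosphine and carbonyl neighbours, and it held that the weak pull of the allylic oxygen did not outweigh this. It thought the new sigma bonds were roughly paid for by the lost coordination and the burden of a secondary alkyl, leaving the step a little uphill. It pictured the saddle point as still hydride-like, with Rh3-H3 only a little stretched and C1-H3 still long.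

OrbMol v2 aims to copy ωB97M-V/def2-TZVPD, and a small network trained at this level on like steps corrected its electronic energies. Now for your answer. Gas-phase electronic energy is meant, counted from the starting minimum. The start faces a climb of 12.9 kcal/mol to the saddle point. One starting conformer underlies the barrier. On the barrier the forecaster named 13.0 kcal/mol, which is 0.1 kcal/mol too high. The end lies 6.9 kcal/mol below the start. The end faces a return barrier of 19.8 kcal/mol. The forecast of 4.0 kcal/mol for the end minus the start turned out 10.9 kcal/mol too high. Zero-point energy is left out of the electronic energies, and a hydrogen moves in this step. Forms with the ligands rearranged were not computed.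

Now follow the atoms. Rh3-H3 runs from 1.57 Å in the starting form to 1.63 Å at the top of the barrier. On Rh3-H3 in the transition structure the forecaster said 1.64 Å, which is 0.01 Å too long. C1-H3 is 1.61 Å at the top of the barrier and 1.09 Å in the final form. On C1-H3 in the transition structure the forecaster gave 1.72 Å, which is 0.11 Å too long. Rh3-C1 is 2.29 Å at the top of the barrier. At the top of the barrier Rh3-C5 is 2.18 Å. C5-C1 runs from 1.39 Å through 1.41 Å at the top of the barrier to 1.53 Å. The angle Rh3-H3-C1 is 90° at the top of the barrier. Rh3-C4 is 1.94 Å in the starting form, 1.98 Å at the top of the barrier and 1.89 Å in the final form.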